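What is the barrier of the step `C=CC[N+:6](=[CH2:8])[O-:1].CC(=O)N[C:4](C)=[CH2:5]>>C=CC[N:6]1[CH2:8][C@@:4](C)(NC(C)=O)[CH2:5][O:1]1`, given that one saddle point can be quoted as several different numbers?

The bonds change in a ring of five atoms: O1, N6, C8, C4 and C5. C8-C4 forms, O1-C5 forms, C8-N6 drops to a single bond and C4-C5 drops to a single bond. C4 carries a methyl group and the amide nitrogen, and N6 carries the allyl group. The transition state is the exo one, with methyl as the reference group. The step drawn here, read from left to right, is a 1,3-dipolar cycloaddition of a nitrone to an alkene.

How high is the saddle point above the starting complex? How far does that figure move with the kind of energy, with the level of theory and with the medium?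

Unless something else is named, an energy here is an electronic energy at ωB97M-V/def2-TZVP on geometries from B3LYP-D3(BJ)/def2-SVP in the gas phase and a barrier is counted from the complex of the two partners. On that footing the calculation gives a barrier of 24.0 kcal/mol at ωB97M-V/def2-TZVP//B3LYP-D3(BJ)/def2-SVP in the gas phase, in electronic energy, above the complex of the two partners.

The kind of energy comes next. With zero-point energy, the step has a barrier of 23.9 kcal/mol at ωB97M-V/def2-TZVP//B3LYP-D3(BJ)/def2-SVP in the gas phase, in electronic energy with zero-point energy, above the complex of the two partners. In enthalpy, the same saddle point has a barrier of 23.0 kcal/mol at ωB97M-V/def2-TZVP//B3LYP-D3(BJ)/def2-SVP in the gas phase, in enthalpy, above the complex of the two partners. The harmonic free energy brings a barrier of 26.4 kcal/mol at ωB97M-V/def2-TZVP//B3LYP-D3(BJ)/def2-SVP in the gas phase, in free energy (harmonic, 1 atm), above the complex of the two partners, and the molar standard state brings a barrier of 26.4 kcal/mol at ωB97M-V/def2-TZVP//B3LYP-D3(BJ)/def2-SVP in the gas phase, in free energy (harmonic, 1 M), above the complex of the two partners.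

The treatment of low modes after Grimme gives each vibration an entropy between that of a harmonic oscillator and that of a free rotor, closer to the rotor the softer the vibration, while zero-point energy and enthalpy stay harmonic. With the low modes handled in this way, the step has a barrier of 25.4 kcal/mol at ωB97M-V/def2-TZVP//B3LYP-D3(BJ)/def2-SVP in the gas phase, in free energy (low modes after Grimme, 1 atm), above the complex of the two partners, and on the molar standard state it has a barrier of 25.4 kcal/mol at ωB97M-V/def2-TZVP//B3LYP-D3(BJ)/def2-SVP in the gas phase, in free energy (low modes after Grimme, 1 M), above the complex of the two partners.

The level of theory is the next thing to vary, with the geometries held as they are. On the geometries optimised at B3LYP-D3(BJ)/def2-SVP, the saddle point's and those of the minima on both sides, the barrier in electronic energy above the complex of the two partners in the gas phase comes to 22.1 kcal/mol at B3LYP-D3(BJ)/def2-SVP, 21.6 kcal/mol at PBE0-D3(BJ)/def2-TZVP, 24.4 kcal/mol at ωB97X-D/6-311+G(d,p), 23.5 kcal/mol at ωB97X-D/def2-SVP and 24.0 kcal/mol at ωB97M-V/def2-TZVP. Each of these can also be set against the geometry's own level. For the first comparison, in electronic energy in the gas phase, the change from B3LYP-D3(BJ)/def2-SVP to PBE0-D3(BJ)/def2-TZVP//B3LYP-D3(BJ)/def2-SVP moves the barrier, counted from the complex of the two partners, by 0.5 kcal/mol: the two values count as about the same. For the second, in electronic energy in the gas phase, the change from B3LYP-D3(BJ)/def2-SVP to ωB97X-D/def2-SVP//B3LYP-D3(BJ)/def2-SVP raises the barrier, counted from the complex of the two partners, by 1.4 kcal/mol. For the third, in electronic energy in the gas phase, the change from B3LYP-D3(BJ)/def2-SVP to ωB97X-D/6-311+G(d,p)//B3LYP-D3(BJ)/def2-SVP raises the barrier, counted from the complex of the two partners, by 2.3 kcal/mol.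

The medium comes last. For the first solvent, the barrier, counted from the complex of the two partners, moves by 0.6 kcal/mol on the way from the gas phase into a conductor-like polarizable continuum model of toluene, at B3LYP-D3(BJ)/def2-SVP, in electronic energy: the two values count as about the same, and the barrier, counted from the complex of the two partners, moves by 0.4 kcal/mol on the way from the gas phase into the SMD (solvation model based on density) continuum model of toluene, at B3LYP-D3(BJ)/def2-SVP, in electronic energy: the two values count as about the same. For the second solvent, the barrier, counted from the complex of the two partners, falls by 1.3 kcal/mol on the way from the gas phase into a conductor-like polarizable continuum model of acetonitrile, at B3LYP-D3(BJ)/def2-SVP, in electronic energy, and the barrier, counted from the complex of the two partners, falls by 1.3 kcal/mol on the way from the gas phase into the SMD (solvation model based on density) continuum model of acetonitrile, at B3LYP-D3(BJ)/def2-SVP, in electronic energy.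

That leaves the place where the step leads. The path has a -14.0 kcal/mol reaction energy at B3LYP-D3(BJ)/def2-SVP in the gas phase, in electronic energy, between the minima at the two ends of the path. It also has a -21.9 kcal/mol reaction energy at ωB97M-V/def2-TZVP//B3LYP-D3(BJ)/def2-SVP in the gas phase, in electronic energy, between the minima at the two ends of the path.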